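The bonds to be made and broken, named by their atom labels, are read from the drawn reaction: `[O:3]=[CH2:2].C1[CH2:4][CH:1]1[NH2:8]>>[H]/[N:8]=[CH:1]/C[CH2:4][CH2:2][OH:3]`. This step is classed by the bonds that change in it: a carbon-carbon bond forms, a hydrogen-oxygen bond forms, a carbon-carbon bond breaks, a hydrogen-nitrogen bond breaks, a carbon-nitrogen single bond becomes a double bond and a carbon-oxygen double bond becomes a single bond; the other members are steps that start from two molecules, taken from a public data set and computed anew, that share this pattern. In the steps of one class the same bonds change and the same ones share an atom; the members have at most 10 non-hydrogen atoms. Formaldehyde, `[CH2:2]=[O:3]`, contributes the carbonyl carbon C2, which bears two hydrogens, and the oxygen O3, which bears none. The partner is cyclopropylamine, `[NH2:8][CH:1]1C[CH2:4]1`, whose three-membered ring consists of C1, C4 and one unlabelled methylene carbon. C1 is the ring's methine carbon: it bears one hydrogen and the amino nitrogen N8, and N8 carries H8 and one further hydrogen. C4 is a ring methylene carbon. The ring bond C4-C1 breaks, so the three-membered ring opens, and C4 gains a new bond to the carbonyl carbon, C2-C4. On the other side of the step, N8-H8 breaks and O3-H8 forms. C1-N8 rises to a double bond, and C2-O3 drops to a single bond. At the saddle point the reacting atoms form a ring of six atoms. The product `[H]/[N:8]=[CH:1]/C[CH2:4][CH2:2][OH:3]` is an open chain with a hydroxyl group on C2 at one end and an imine at the other, where C1 and N8 each bear one hydrogen. On geometries from B3LYP-D3(BJ)/def2-SVP throughout: electronic energies in the gas phase, with barriers from the separated molecules. From M06-2X/def2-TZVP to ωB97M-V/def2-TZVP this step's barrier goes from 38.1 kcal/mol to 37.3 kcal/mol: by -0.8 kcal/mol. The class's own record, 98 steps computed alike: a median move of +1.6 kcal/mol, eight of ten from +0.6 kcal/mol to +2.7 kcal/mol: this step lies under the lower end of that span. Take the barrier at M06-2X/def2-TZVP of a next step computed alike and add the median of its class; the barrier at ωB97M-V/def2-TZVP should lie within 1.1 kcal/mol of that: of the steps counted, eight of ten or more bear that out. With nothing added this step's barrier at M06-2X/def2-TZVP lies 0.8 kcal/mol from the one at ωB97M-V/def2-TZVP; the class's median brings it to 39.7 kcal/mol, which is 2.4 kcal/mol off: outside the allowance; on this step the median added makes the miss larger, not smaller. The 98 steps counted include this step.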